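`C[C:6](C)=[N+:1](c1c(F)c(F)c(F)c(F)c1F)[BH3-:9]>>C[CH:6](C)[N:1](c1c(F)c(F)c(F)c(F)c1F)[BH2:9]`

`C[C:6](C)=[N+:1](Cc1ccccc1)[BH3-:9]>>C[CH:6](C)[N:1](Cc1ccccc1)[BH2:9]`

Each of the two reactions drawn here, read from left to right, is a hydride shift from boron to carbon in the Lewis adduct of a borane and an imine.

The single change between the two structures is the group on N1: the pentafluorophenyl member has a pentafluorophenyl ring there, the benzyl member a benzyl group. In the pentafluorophenyl member a ring carbon is bonded straight to N1, and the other five ring carbons each carry a fluorine. In the benzyl member a methylene carbon is bonded to N1, and that carbon carries a phenyl ring with no fluorine on it.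

The rest of the drawing is the same in both. Each starting molecule has a double bond between C6 and N1, and C6 carries two methyl groups. N1 has a formal plus charge and is bonded to B9, which has a formal minus charge and three hydrogens, H9 among them.

In each reaction one bond forms and one breaks: H9-C6 forms and B9-H9 breaks. C6-N1 drops to a single bond. B9-N1 is drawn as a single line on both sides.

The varied group sits directly on N1, the atom at one end of that double bond. N1 is bonded to both C6 and B9, the two atoms that trade H9.

The products carry no formal charges. C6 now holds the former H9 and its two methyl groups, which makes an isopropyl group on N1. B9 keeps two hydrogens, and N1 keeps its pentafluorophenyl ring or benzyl group.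

Gaps of 1.0 kcal/mol or less are left uncalled; for either member a barrier is the height above the reactant at its lowest located minimum; all barriers here are electronic energies in the gas phase; one set of geometries, from B3LYP-D3(BJ)/def2-SVP, serves both levels.

The pentafluorophenyl member comes to a barrier of 27.0 kcal/mol at M06-2X/def2-TZVP, the benzyl member to one of 25.7 kcal/mol; between the two lies a gap of 1.3 kcal/mol, the benzyl member being the lower.

At ωB97M-V/def2-TZVP one finds a barrier of 27.7 kcal/mol for the pentafluorophenyl member and of 25.5 kcal/mol for the benzyl member; between the two lies a gap of 2.2 kcal/mol, the benzyl member being the lower.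

With the change of level the pentafluorophenyl member's barrier moves by +0.7 kcal/mol and the benzyl member's by -0.2 kcal/mol; the gap between the two, counted as the benzyl member's barrier less the pentafluorophenyl member's, changes from -1.3 kcal/mol to -2.2 kcal/mol, by 0.9 kcal/mol.

With 115 pairs of 80 reactions of this class counted, a single barrier moves by a median of 0.5 kcal/mol, the gap of a pair by a median of 0.4 kcal/mol, signs left aside; eight of ten gaps stay within 0.8 kcal/mol; the order that is called at M06-2X/def2-TZVP, in 73 pairs, stands at ωB97M-V/def2-TZVP in 70, is turned round in none and is too close to call in 3; this pair is one of those counted.

Where a further pair of the class comes in, the gap at ωB97M-V/def2-TZVP is usually found within 0.8 kcal/mol of the gap at M06-2X/def2-TZVP; against a gap's 0.4 kcal/mol, a barrier's own median move is 0.5 kcal/mol: more, but not twice as much; these numbers are on the change of level alone, not on how true either level is.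

This pair's own move of the gap, 0.9 kcal/mol, lies beyond the 0.8 kcal/mol that covers eight cases of ten; and the order stands: the lower barrier is the benzyl member's at M06-2X/def2-TZVP and at ωB97M-V/def2-TZVP.

How often such an estimate holds was counted on some computed cases of the class; for further cases it may hold less often.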